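`O=C1C[C:6]2([O:8][CH2:7]2)[CH2:5]1>>O=C1C[C-:6]=[O+:8][CH2:7][CH2:5]1` is the first reaction and `O[C:12](CC=[CH2:9])=[O:1]>>O[C:12]1([OH:1])CC=[CH:9]1` is the second reaction. They share no molecule, and a sceptic has to take each one apart by itself and only then set the two side by side.

What goes into the first reaction? The reactant is `O=C1C[C:6]2([O:8][CH2:7]2)[CH2:5]1`. It is a ketone in a four-membered carbon ring, and one carbon of that ring is shared with a three-membered ring that holds an oxygen atom. The shared carbon is C6. O8 and the methylene carbon C7 complete the small ring with it, and the methylene carbon C5 is a neighbour of C6 in the carbon ring. Which bonds have to change to reach the product? C5-C6 breaks and C6-C7 breaks, which leaves C6 bonded to O8 and to one unlabelled methylene group. C5-C7 forms and joins the two labelled methylene carbons. C6-O8 rises to a double bond. The product is `O=C1C[C-:6]=[O+:8][CH2:7][CH2:5]1`. Both small rings are gone and a single six-membered ring remains, with the oxygen atom now a member of it. C6 bears a formal negative charge and O8 a formal positive one, and neither charge was there at the start. The ketone group is drawn the same on both sides.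

What has to be fixed ahead of any barrier? The method, the medium and the point from which the climb is counted. The level is ωB97M-V/def2-TZVP on geometries from B3LYP-D3(BJ)/def2-SVP in the gas phase throughout; each barrier is counted from the minimum at the reactant end of the path. And where do the terms beyond the electronic energy come from? The frequencies at B3LYP-D3(BJ)/def2-SVP give the zero-point and thermal terms; the temperature is 298.15 K. With that settled, what is the climb in each of the five kinds of energy? From electronic energy to free energy, the first reaction's barrier in kcal/mol reads 91.8, 89.9 (zero-point energy added), 89.8 (enthalpy), 90.1 (free energy, harmonic, 1 atm), 90.0 (free energy, low modes after Grimme, 1 M).

Now the second reaction. What goes in? The reactant is `O[C:12](CC=[CH2:9])=[O:1]`, an open chain with a carboxylic acid group at one end and a carbon-carbon double bond at the other, one methylene group between them. C12 is the acid carbon and O1 its doubly bonded oxygen. C9 is the terminal carbon of the double bond, and H9 is one of its hydrogens. Which bonds have to change? C12-C9 forms and ties the two ends of the chain into a ring. C9-H9 breaks and O1-H9 forms, which moves the hydrogen from carbon to oxygen. C12-O1 drops to a single bond. The product is `O[C:12]1([OH:1])CC=[CH:9]1`. It is a four-membered carbon ring that keeps the carbon-carbon double bond, and one ring carbon carries two hydroxyl groups where the acid group stood. What does this change cost in the same five kinds of energy? The second reaction's barrier in kcal/mol: electronic energy 87.5; with zero-point energy 84.5; enthalpy 83.9; free energy (harmonic, 1 atm) 87.2; free energy (low modes after Grimme, 1 M) 85.9.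

On which point can the two be set against each other? By the calculation's own bookkeeping, one or more of the bonds that form or break in the second reaction end at a hydrogen atom, in the first reaction none does; both start from one molecule and end as one. The drawings show much else. Each starting molecule has a carbon-oxygen double bond, yet the ketone of the first reaction is left alone while the acid carbonyl of the second reaction is used up. The first reaction opens two small rings into a six-membered one, and the second reaction closes a four-membered ring from a chain. The first reaction ends with formal charges on two atoms, the second with none.

What does the zero-point energy do to each barrier? In the computed series, adding zero-point energy moves the second reaction's barrier by -3.0 kcal/mol and the first reaction's by -1.9 kcal/mol: the second reaction's step is the lower by 1.1 kcal/mol. Which single step counts for the most in each reaction? Here the step that moves the barrier most is zero-point energy in the first reaction (-1.9 kcal/mol) and the entropy term in the second (+3.3 kcal/mol). What happens between enthalpy and free energy? According to the harmonic frequencies, going from enthalpy to free energy (harmonic, 1 atm) moves the second reaction's barrier by +3.3 kcal/mol and the first reaction's by +0.3 kcal/mol: the second reaction's step is the higher by 3.0 kcal/mol. The final entry of each series also changes the standard state; what does that change do? A move of the standard state from 1 atm to 1 M changes neither free-energy barrier: one species goes in and one saddle point comes out in each reaction. Where does all this leave one barrier against the other? At the two ends of the series, the first reaction's barrier less the second's is +4.3 kcal/mol in electronic energy and +4.1 kcal/mol in free energy (low modes after Grimme, 1 M): the gap moves by less than 1.0 kcal/mol. And how does this pair stand among other pairs of its kind? The zero-point step is the lower where a hydrogen is among the atoms whose bonds form or break, as in 82 of 100 pairs of this kind.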